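Exam question: for the step `C=[CH:6][N:7]=[C:4]=O>>C=[C:6]=[N:7][CH:4]=O`, which bonds change between the named atoms, and how does its barrier stand among the steps of its class?

The ring of atoms in which the bonds change has four members at the saddle point: C6, N7, C4 and H6. The class of this step gathers steps that start from one molecule, drawn from two public data sets and recomputed at one level, in each of which, as here, a carbon-hydrogen bond forms, a carbon-hydrogen bond breaks, a carbon-nitrogen single bond becomes a double bond and a carbon-nitrogen double bond becomes a single bond. Membership goes by the changing bonds and by which of them share an atom, not by what else the molecule bears; the largest member has 8 non-hydrogen atoms.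

The reactant, `C=[CH:6][N:7]=[C:4]=O`, is vinyl isocyanate, an open chain of five non-hydrogen atoms. C6 is the inner carbon of the vinyl group: it bears H6, has a double bond to the methylene end and has a single bond to N7. N7 bears no hydrogen and stands between C6 and C4, with a double bond to C4. C4 is the carbon of the isocyanate group: its two neighbours are N7 and the oxygen, to which it has a double bond, and it bears no hydrogen. In the step, C6-H6 breaks and C4-H6 forms. C6-N7 rises to a double bond and N7-C4 drops to a single bond. What is new in the product, `C=[C:6]=[N:7][CH:4]=O`, is a ketenimine unit with a formyl group on N7: C6 now bears two double bonds and no hydrogen, and C4 bears the former H6 beside its oxygen.

Both barriers count from the minimum at the reactant end of the path, at B3LYP-D3(BJ)/def2-SVP, with geometries and harmonic frequencies of that level, as an ideal gas at 298.15 K and 1 atm; in this class one molecule passes through the saddle point. To the electronic barrier are added the changes in zero-point energy and thermal enthalpy and the entropy term, which is minus the temperature times the change in entropy. For this step the calculation gives 85.4 kcal/mol in electronic energy and 81.5 kcal/mol in free energy: its correction is -3.9 kcal/mol. Counted over 46 of the class's steps, the correction has a median of -3.7 kcal/mol; the middle four fifths reach from -4.7 kcal/mol to -2.5 kcal/mol; the step told here lies inside that range. Taking 3.7 kcal/mol off the electronic barrier of each of these steps gave the one in free energy to within 1.2 kcal/mol in at least four cases in five: the margin to keep. What the median correction gives here, 81.7 kcal/mol, misses the computed 81.5 kcal/mol by 0.2 kcal/mol: inside the margin.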